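What the forecaster could see: the drawn structures, the bonds that change, the level and the medium. What it could not see: any number from the calculation. Here is the reaction as drawn: `COC(=O)C[N:8]1CCCC1.N#C[CH2:6][Br:4]>>COC(=O)C[N+:8]1([CH2:6]C#N)CCCC1.[Br-:4]`.

As drawn, from left to right, this step is a Menshutkin reaction (an amine with an alkyl halide).

Partner A is `COC(=O)C[N:8]1CCCC1`, which bears N8, and partner B is `N#C[CH2:6][Br:4]`, which bears Br4 and C6. Partner A is a five-membered ring with a methylene on its nitrogen, and that methylene carries the ester group. In partner B, C6 carries the cyano group and Br4. N8-C6 forms and C6-Br4 breaks. N8 ends up with a formal positive charge, and Br4 ends up as bromide.

The forecaster reasoned that the ring would pin its substituents back and leave the nitrogen lone pair exposed. It thought the ester-bearing methylene would trim the basicity of that nitrogen a little. It judged the cyano group to be the decisive feature of partner B. It argued that this group should stabilise the reacting carbon at the transition state through conjugation and inductive withdrawal, and that it should polarise the carbon-bromine bond. Bromide was expected to leave readily. It concluded that partner B should be far more reactive than an ordinary primary alkyl bromide, and it expected the barrier to be lower on that account. For the geometry, it expected the carbon-bromine bond to stretch, and it expected the nitrogen-carbon bond to stay long. The forecaster pictured a single concerted step with the two bonds changing roughly in synchrony, and it judged the transition state central.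

Now the calculation, one quantity at a time, lengths to begin with. Start with the bond to bromine. The optimised path has a C6-Br4 distance of 1.99 Å at the reactant end of the path and a C6-Br4 distance of 2.41 Å at the transition state. The forecast of 2.50 Å for C6-Br4 came out 0.09 Å too long, which counts as a hit.

Now the bond to nitrogen. The optimised structure shows an N8-C6 distance of 2.21 Å. The forecast of 2.10 Å for N8-C6 came out 0.11 Å too short, which counts as a hit. The path closes with an N8-C6 distance of 1.50 Å at the product end of the path. The three reacting atoms span an angle N8-C6-Br4 of 172° at the transition state. Along the path the bonds change in one stage.

On to energies and orbitals. Barriers are counted from the separated molecules; unless something else is named they are given in electronic energy, in a conductor-like polarizable continuum model of acetonitrile, at ωB97M-V/def2-TZVP//B3LYP-D3(BJ)/ma-def2-SVP (with p functions on hydrogen); the geometries were optimised in that medium too. Which frontier pair sits closer? The gap from the HOMO of partner A to the LUMO of partner B at B3LYP-D3(BJ)/ma-def2-SVP (with p functions on hydrogen), 4.4 eV, is smaller than the gap from the HOMO of partner B to the LUMO of partner A at B3LYP-D3(BJ)/ma-def2-SVP (with p functions on hydrogen), 8.0 eV.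

How does the cost of reaching the transition state split between the partners? The electronic distortion energy of partner A at B3LYP-D3(BJ)/ma-def2-SVP (with p functions on hydrogen) in a conductor-like polarizable continuum model of acetonitrile, 2.8 kcal/mol, is smaller than that of partner B, 19.9 kcal/mol. Bring in the attraction between them as well: the 2.8 kcal/mol of electronic energy to distort partner A, the 19.9 kcal/mol of electronic energy to distort partner B and the electronic interaction energy of -18.2 kcal/mol between them add up to the barrier of 4.5 kcal/mol in electronic energy above the separated molecules at B3LYP-D3(BJ)/ma-def2-SVP (with p functions on hydrogen) in a conductor-like polarizable continuum model of acetonitrile.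

For the whole step, the calculation finds a reaction energy of -17.0 kcal/mol in electronic energy between the separate, relaxed molecules of the two sides at ωB97M-V/def2-TZVP//B3LYP-D3(BJ)/ma-def2-SVP (with p functions on hydrogen) in a conductor-like polarizable continuum model of acetonitrile. The last energy to note down is a barrier in electronic energy above the separated molecules at ωB97M-V/def2-TZVP//B3LYP-D3(BJ)/ma-def2-SVP (with p functions on hydrogen) in a conductor-like polarizable continuum model of acetonitrile that comes to 12.1 kcal/mol. The blind forecast of 15.0 kcal/mol for the barrier in electronic energy above the separated molecules at ωB97M-V/def2-TZVP//B3LYP-D3(BJ)/ma-def2-SVP (with p functions on hydrogen) in a conductor-like polarizable continuum model of acetonitrile came out 2.9 kcal/mol too high.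

How far have the bonds come at the top of the climb? Bond orders are Wiberg bond orders in the IAO basis, at B3LYP-D3(BJ)/ma-def2-SVP (with p functions on hydrogen). The transition state carries a bond order of 0.31 for N8-C6 at the transition state and a bond order of 0.51 for C6-Br4. N8-C6 has covered 32% of the way to its product bond order, and C6-Br4 has covered 47% of the way to its product bond order. On average the two forming and breaking bonds stand at 39% of their change in bond order. The blind forecast that the transition state would be central does not hold: this is an early transition state.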